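Notes to self on one step, with the drawing in front of me: `FC(F)(F)c1ccc([N:2]=[N+:9]=[N-:7])cc1.C[C:4]#[C:5]CO>>C[c:4]1[n:2](-c2ccc(C(F)(F)F)cc2)[n:9][n:7][c:5]1CO`.

Groups at the reacting atoms come first. In the azide `FC(F)(F)c1ccc([N:2]=[N+:9]=[N-:7])cc1`, N2 is the nitrogen bonded to the benzene ring, and that ring carries a trifluoromethyl group on the carbon para to the one bearing N2. N9 is the central nitrogen, drawn with the formal plus charge. N7 is the terminal nitrogen, drawn with the formal minus charge, and it bears no substituent. In the alkyne `C[C:4]#[C:5]CO`, C4 bears a methyl group and C5 bears a hydroxymethyl group, whose oxygen sits one carbon away from C5. Neither alkyne carbon carries a hydrogen. The product `C[c:4]1[n:2](-c2ccc(C(F)(F)F)cc2)[n:9][n:7][c:5]1CO` is a triazole.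

As drawn, from left to right, this step is a 1,3-dipolar cycloaddition of an azide to an alkyne.

Now the bonds, atom by atom. Two bonds form: N2-C4 joins the aryl-bearing nitrogen to the methyl-bearing carbon, and N7-C5 joins the terminal nitrogen to the carbon with the hydroxymethyl group. No bond breaks as drawn. All the atoms of both molecules end up in the one product.

The three bonds already present between the reacting atoms are redrawn. N2-N9 and N9-N7 are the two double bonds of the azide, and in the product each is a bond of the triazole ring. C4-C5 is the triple bond of the alkyne, and in the product it is a ring bond too. The product is drawn with no formal charges, so the plus on N9 and the minus on N7 are gone from the drawing.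

Walking round the triazole as drawn: C4, N2, N9, N7, C5, and back to C4. In the product, the methyl group stays on C4 and the hydroxymethyl group stays on C5. The benzene ring with its trifluoromethyl group stays on N2, so the methyl group and the aryl group stand on neighbouring ring atoms. N9 and N7 carry no substituent in the product.

At the saddle point, the reacting atoms N2, N9, N7, C5 and C4 form a ring of five atoms.

Energies are electronic, at B3LYP-D3(BJ)/def2-SVP in the gas phase, counted from the complex of the two partners; how far a bond has come means the share made of its change in Wiberg bond order between the path's two ends. This step's barrier is 21.3 kcal/mol and its reaction energy -60.8 kcal/mol. The saddle point has N2-C4 at 2.33 Å (bond order 0.22) and N7-C5 at 2.08 Å (bond order 0.33). At the saddle point the two forming bonds have come 22% of their way on the mean; its class, 145 steps computed alike, has a median of 22%, with eight of ten from 21% to 24%: this step lies at that median. These steps split at their median reaction energy, -66.6 kcal/mol: the more downhill half has its saddle points at a median of 21%, the other half at 22%: within a point of each other: in this class the two halves do not part; this step is of the less downhill half. Its class beside two others computed alike, in the order of their median reaction energies; each gives that median and the median of how far the bonds have come at the saddle points: this step's class, 145 steps: -66.6 kcal/mol, 22%; a transfer of two hydrogens from an amine borane to a carbonyl group, 97 steps: -15.3 kcal/mol, 38%; a [2+2] cycloreversion of a beta-lactam to an alkene and an isocyanate, 34 steps: +13.8 kcal/mol, 66%. A next step of this step's class has 2 points to allow for around the class's median: eight of ten or more of its steps keep within that.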